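The forecaster thought of the ring before anything else. The step as drawn is `COC(=O)[C:7]1=[C:6](c2cc(F)cc(F)c2)[CH2:1][O:3][C:2](=O)[CH2:5]1>>COC(=O)[C:7]([C:6](c1cc(F)cc(F)c1)=[CH2:1])=[CH2:5].O=[C:2]=[O:3]`. The step drawn here, read from left to right, is a retro-hetero-Diels-Alder loss of carbon dioxide from a 3,6-dihydro-2-pyranone to a diene.

What do the structures show? The left side holds a six-membered ring with one ring oxygen and one carbonyl group. In that ring C7 is double-bonded to C6. C6 carries the difluorophenyl group and C7 carries the methyl ester group. C1 is a methylene joined to O3, C5 is a methylene joined to C2, and C2 bears the carbonyl oxygen. C5-C2 and C1-O3 break. C5-C7 and C6-C1 each rise to a double bond, O3-C2 rises to a double bond in carbon dioxide, and C7-C6 drops to a single bond.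

Which of the two breaking bonds should stretch further? The forecaster reasoned that the oxygen on the carbonyl carbon would leave comfortably with carboxylate character, and, mistakenly, that the aryl group on C6 could spread any positive character at C1; such a charge spreads to C7, not into a group on the middle carbon of the allyl unit. It argued that the ester group on C7 would make C7 electron poor, and that C5-C2 should therefore be less eager to stretch. The forecaster concluded that C1-O3 would be the further stretched of the two, and that C5-C2 would stretch somewhat less.

What should the transition state look like? The forecaster judged that both bonds would be partly broken there, and that the diene and carbon dioxide would be only partly formed. It concluded that the transition state would be central.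

How hard should the climb be? The forecaster reasoned that the reactant double bond is already conjugated with the ester group, and that the two ring bonds must be largely broken before the new double bonds and carbon dioxide pay anything back. It judged the climb hard for those reasons.

Now the calculation. Energies are given in free energy (low modes after Grimme, 1 atm) at ωB97M-V/def2-TZVP//B3LYP-D3(BJ)/def2-SVP in the gas phase, unless something else is named, and a barrier is counted from the minimum at the reactant end of the path. The calculation gives a barrier of 46.4 kcal/mol in free energy (low modes after Grimme, 1 atm) above the minimum at the reactant end of the path at ωB97M-V/def2-TZVP//B3LYP-D3(BJ)/def2-SVP in the gas phase. The blind forecast of 40.0 kcal/mol for the barrier in free energy (low modes after Grimme, 1 atm) above the minimum at the reactant end of the path at ωB97M-V/def2-TZVP//B3LYP-D3(BJ)/def2-SVP in the gas phase lies 6.4 kcal/mol under the calculated value. Across the whole step there is a -6.4 kcal/mol reaction energy in free energy (low modes after Grimme, 1 atm) between the minima at the two ends of the path at ωB97M-V/def2-TZVP//B3LYP-D3(BJ)/def2-SVP in the gas phase.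

What happens to the two breaking bonds? The carbon-carbon bond has C5-C2 at 1.52 Å at the reactant end of the path, then C5-C2 at 1.78 Å at the transition state. The forecast of 2.05 Å for C5-C2 is 0.27 Å longer than the calculated value. Turning to the carbon-oxygen bond, the optimised structures have C1-O3 at 1.42 Å at the reactant end of the path, then C1-O3 at 2.16 Å at the transition state. The forecast of 2.20 Å for C1-O3 is 0.04 Å longer than the calculated value and counts as a hit.

How far has each bond come? The bond orders are of Wiberg's kind, in the IAO basis and the charges are IAO charges, at B3LYP-D3(BJ)/def2-SVP. The two ring bonds on their way out carry a bond order of 0.59 for C5-C2 at the transition state and a bond order of 0.29 for C1-O3. The three bonds on their way to double bonds carry a bond order of 1.29 for C5-C7, a bond order of 1.46 for C6-C1 and a bond order of 1.52 for O3-C2. The remaining bond of the list has a bond order of 1.34 for C7-C6. The mode that crosses the barrier has a single imaginary frequency of 574i cm-1. Of the stretching of the two breaking bonds in the imaginary mode, C5-C2 makes up 64%. As for the sequence, along the path the bonds change in one stage, and along the path C1-O3 changes before C5-C2. In terms of progress, C5-C2 stands at 39% of its change in bond order at the transition state, and C1-O3 stands at 69% of its change in bond order. The two breaking bonds have made 54% of their change in bond order on average. The blind forecast that the transition state would be central holds: this is a central transition state.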